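Reading the drawn step, `C[C:8]1(C)[CH:3]=[CH:4][CH:9]=[C:1](c2ncco2)[S:6]1>>C[C:8](C)=[CH:3]/[CH:4]=[CH:9]\[C:1](c1ncco1)=[S:6]`, starting at the reacting atoms: C8 carries two methyl groups and is bonded to S6 and C3, with no hydrogen on it. C1 carries an oxazole ring, attached through the ring carbon between its nitrogen and its oxygen, and is bonded to S6 and C9. S6 bears nothing beyond its bonds to C8 and C1. C3, C4 and C9 each carry one hydrogen.

As drawn, from left to right, this step is a six-electron ring opening of a 2H-thiopyran, in which the bond from sulfur to the saturated ring carbon breaks, to an open-chain thiocarbonyl compound with a cis middle double bond.

On the left stands a six-membered ring with sulfur in it, and C8 is its one ring carbon without a double bond. On the right stands an open chain with C8 at one end and C1 at the other, and S6 is terminal, bonded to C1 alone. S6-C8 breaks. No pair of atoms apart on the left is bonded on the right. C3-C4 drops to a single bond. C9-C1 drops to a single bond. S6-C1 rises to a double bond, the thiocarbonyl group of the product. C8-C3 rises to a double bond, which carries the two methyl groups at its C8 end. C4-C9 rises to a double bond in the middle of the chain.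

By reaction energy is meant the difference between the reactant and the product, each at its lowest located minimum; all energies are electronic energies in the gas phase; the geometries come from B3LYP-D3(BJ)/def2-SVP and stay the same at both levels.

The reaction energy of this step is 12.4 kcal/mol at B3LYP-D3(BJ)/def2-SVP, 19.8 kcal/mol at ωB97M-V/def2-TZVP; that is a shift of +7.4 kcal/mol.

In this class, with 290 steps counted, shifts run from +3.8 kcal/mol to +7.0 kcal/mol in eight cases of ten, with a median of +5.6 kcal/mol; among those counted, this step lies over that span.

As to a further step of the class, the class's rule gives that step's reaction energy at ωB97M-V/def2-TZVP as the one at B3LYP-D3(BJ)/def2-SVP plus 5.6 kcal/mol; 1.8 kcal/mol is the margin (how far that span reaches from its median); the margin tells how well the one level can stand in for the other in this class, not how accurate either is.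

On this step: 12.4 kcal/mol plus 5.6 kcal/mol gives 18.0 kcal/mol; the value computed at ωB97M-V/def2-TZVP is 19.8 kcal/mol, a gap of 1.8 kcal/mol, inside the margin; since the margin is the span's longer side, a step beyond the end nearer the median can still lie inside it.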